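Start with what sits on the reacting atoms in `O=C1CC[N+:7](=[CH2:3])[N-:1]1.CCC(=O)/[CH:5]=[CH:8]\C>>CCC(=O)[C@@H:5]1[CH2:3][N:7]2CCC(=O)[N:1]2[C@@H:8]1C`: a propanoyl group on C5, a methyl group on C8, a ring carbonyl carbon bonded to N1, and an unsubstituted methylene end, C3, double-bonded to N7. The step drawn here, read from left to right, is a 1,3-dipolar cycloaddition of an azomethine imine to an alkene. Left side, the dipole `[CH2:3]=[N+:7]1CCC(=O)[N-:1]1`: a five-membered ring of two nitrogens, a carbonyl carbon and two methylene carbons. Formal charges as drawn: plus on N7, minus on N1. The alkene `C/[CH:8]=[CH:5]\C(=O)CC` is an open-chain ketone, and its double bond C5-C8 stands directly next to the ketone carbonyl, on the C5 side. Right side, the product `CCC(=O)[C@@H:5]1[CH2:3][N:7]2CCC(=O)[N:1]2[C@@H:8]1C`: a bicycle with no formal charges, two five-membered rings fused along a nitrogen-nitrogen bond. Two bonds form, C3-C5 and N1-C8. No bond is gone on the product side; C3-N7 drops to a single bond, and C5-C8 drops to a single bond. The new ring runs C3, C5, C8, N1, N7. In the product C5 and C8 are stereocentres, each bearing one hydrogen. N1 ends as an amide nitrogen.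
Each reaction energy is taken between the separate, relaxed molecules of the two sides; electronic energies in the gas phase are used throughout; both levels are run on one set of geometries, from B3LYP-D3(BJ)/def2-SVP. At B3LYP-D3(BJ)/def2-SVP this step's reaction energy is -40.9 kcal/mol; at ωB97M-V/def2-TZVP it is -44.7 kcal/mol: a shift of -3.8 kcal/mol. Among the 238 steps counted for this class, the median shift is -1.9 kcal/mol, with eight of ten between -2.9 kcal/mol and -0.7 kcal/mol; this step, one of those counted, lies under that span. As to a further step of the class, the estimate of the reaction energy at ωB97M-V/def2-TZVP is the value at B3LYP-D3(BJ)/def2-SVP less 1.9 kcal/mol, usually to within 1.2 kcal/mol, that span's farthest reach from its median; such a margin covers the move from one level to the other and says nothing of the error left at the second. For this step the rule yields -40.9 kcal/mol less 1.9 kcal/mol, that is -42.8 kcal/mol; the calculation at ωB97M-V/def2-TZVP has -44.7 kcal/mol, a gap of 1.9 kcal/mol, outside the margin.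

How often such an estimate holds was counted on some computed cases of the class; for further cases it may hold less often.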